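The first thing on the page is a ring of four carbons: `C[Si](C)(C)O[C:8]1=[CH:3][C:4](=O)[C@@H:6]1C>>C[Si](C)(C)O/[C:8](=[CH:6]/C)[CH:3]=[C:4]=O`. The forecaster thought of a small ring that would open, with the electrons redistributing over its carbons. The step drawn here, read from left to right, is an electrocyclic ring opening of a cyclobutenone to a vinylketene.

In the drawing on the left, C4 carries the carbonyl oxygen, C6 carries a methyl group and one hydrogen, and C8 carries the siloxy group. C3 bears one hydrogen and is double-bonded to C8. Reading to the right, C4-C6 breaks, C8-C6 rises to a double bond, C3-C8 drops to a single bond and C4-C3 rises to a double bond. The ketene unit on the right is made of C3, C4 and the oxygen on C4, and the methyl group stays on C6.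

The forecaster reasoned that the methyl group on C6 should lower the barrier relative to a ring without it. The forecaster argued that the siloxy group on C8 should lower the barrier as well by stabilising the polarization that would develop at the transition state. The forecaster reasoned that a full carbon-carbon sigma bond in a small ring should still resist breaking against these two effects. The forecaster pictured C4-C6 at the transition state as stretched but still in partial contact, since the new pi bonds should be only partly formed there. It reasoned that bond breaking and pi-bond formation should progress together, and it concluded that the transition state should be central, neither markedly early nor late.

Now to the calculation. Unless something else is named, an energy here is an electronic energy at PBE0-D3(BJ)/def2-SVP on geometries from B3LYP-D3(BJ)/def2-SVP in the gas phase, and a barrier is counted from the minimum at the reactant end of the path. The path has a single stage. How high is the climb along that path? The calculation gives a barrier of 30.4 kcal/mol in electronic energy above the minimum at the reactant end of the path at PBE0-D3(BJ)/def2-SVP//B3LYP-D3(BJ)/def2-SVP in the gas phase. The blind forecast of 27.0 kcal/mol for the barrier in electronic energy above the minimum at the reactant end of the path at PBE0-D3(BJ)/def2-SVP//B3LYP-D3(BJ)/def2-SVP in the gas phase lies 3.4 kcal/mol under the calculated value. For the step as a whole, the computed profile ends with a reaction energy of 10.0 kcal/mol in electronic energy between the minima at the two ends of the path at PBE0-D3(BJ)/def2-SVP//B3LYP-D3(BJ)/def2-SVP in the gas phase.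

The geometry comes next, and with it the terms used for the bonds. By bond order is meant the Wiberg bond order in the IAO basis, by charge the IAO charge, at B3LYP-D3(BJ)/def2-SVP. How far apart do the two ends of the breaking bond stand? The optimised reactant has a C4-C6 distance of 1.57 Å at the reactant end of the path. The saddle point has a C4-C6 distance of 2.14 Å at the transition state. The forecast of 2.10 Å for C4-C6 is 0.04 Å shorter than the calculated value and counts as a hit.

What remains is the position of the saddle point along the path, and for that the bonds around the ring are the evidence. The optimised structure there has C4-C6 with a bond order of 0.39, beside C4-C3 with a bond order of 1.39. The other two bonds of the ring skeleton stand as C8-C6 with a bond order of 1.29 and C3-C8 with a bond order of 1.26. C4-C6 has made 59% of its change in bond order. The blind forecast that the transition state would be central holds: the saddle point is central.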